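`O=[N+]([O-])c1ccc([CH2:6]/[CH:3]=[CH:1]\[CH:4]=[CH2:8])cc1`

Look at the bonds that have to change before you think about any energy. The H6-C6 bond breaks, and the H6-C8 bond forms. H6 leaves the carbon next to the nitrophenyl ring and ends on the terminal methylene carbon of the chain. Between these two carbons lie C3, C1 and C4. C6-C3 rises to a double bond and C3-C1 drops to a single bond. C1-C4 rises to a double bond and C4-C8 drops to a single bond. You start from `O=[N+]([O-])c1ccc([CH2:6]/[CH:3]=[CH:1]\[CH:4]=[CH2:8])cc1` and you arrive at `O=[N+]([O-])c1ccc(/[CH:6]=[CH:3]/[CH:1]=[CH:4]\[CH3:8])cc1`.

What is open? How high is the saddle point, and what do we mean when we say "the barrier" of it? You need a convention here: barriers are counted from the reactant at its lowest located minimum; unless something else is named they are given in electronic energy, in the gas phase, at ωB97M-V/def2-TZVP//B3LYP-D3(BJ)/def2-SVP.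

For this hydrogen shift the calculation finds a barrier of 35.3 kcal/mol in electronic energy above the reactant at its lowest located minimum at ωB97M-V/def2-TZVP//B3LYP-D3(BJ)/def2-SVP in the gas phase. That is where the walk begins. What does the zero-point energy do? With it you have a barrier of 32.5 kcal/mol in electronic energy with zero-point energy above the reactant at its lowest located minimum at ωB97M-V/def2-TZVP//B3LYP-D3(BJ)/def2-SVP in the gas phase. The thermal terms come next, and you obtain a barrier of 31.8 kcal/mol in enthalpy above the reactant at its lowest located minimum at ωB97M-V/def2-TZVP//B3LYP-D3(BJ)/def2-SVP in the gas phase. The enthalpy of activation is the difference in enthalpy between the transition state and the starting point of the count, thermal terms included. And the free energy? In the harmonic treatment, going from electronic energy to free energy (harmonic, 1 atm) at B3LYP-D3(BJ)/def2-SVP in the gas phase moves the barrier, counted from the reactant at its lowest located minimum, by 0.8 kcal/mol, which counts as about the same. Does the standard state matter for this count? The computed value at the other standard state is a barrier of 34.5 kcal/mol in free energy (harmonic, 1 M) above the reactant at its lowest located minimum at ωB97M-V/def2-TZVP//B3LYP-D3(BJ)/def2-SVP in the gas phase.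

Now the second matter: from where do you count? The path that leads back from the saddle point ends in a minimum of its own, and that minimum is a starting point too. Counted from there, the step has a barrier of 32.9 kcal/mol in electronic energy above the minimum at the reactant end of the path at ωB97M-V/def2-TZVP//B3LYP-D3(BJ)/def2-SVP in the gas phase.

One choice remains, the treatment of the low modes. Go back to the reactant at its lowest located minimum, and you obtain a barrier of 33.7 kcal/mol in free energy (low modes after Grimme, 1 atm) above the reactant at its lowest located minimum at ωB97M-V/def2-TZVP//B3LYP-D3(BJ)/def2-SVP in the gas phase.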